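On seeing the two structures, the forecaster thought of a double bond pushed into a single bond. The partners are the enol ether `C=[C:4](C)[O:9]C` and the diaminoethene `N/[CH:6]=[CH:2]\N`, and the product is `C=[C:4](C)[CH:6](N)[CH:2](N)[O:9]C`. Read off the drawings, C4-C6 forms, O9-C2 forms and C4-O9 breaks. The C2-C6 bond, drawn double in the reactant, drops to a single bond in the product. At the transition state the reacting atoms make a ring of four atoms.

The forecaster reasoned that a four-centre swap of this kind has a poor orbital arrangement. It also reasoned that a strong bond between a vinylic carbon and oxygen would have to be given up, so the barrier should be very high. To the forecaster both partners looked rich in electrons, and it expected scant help from matching polarity. Some relief was expected from an uneven, charge-separated transition state. The forecaster pictured C6 attacking C4 in the manner of an enamine carbon. It thought that the positive charge growing on C2 would be steadied by the amino group on that carbon. The methoxy group was expected to leave C4 toward C2 much like an alkoxide. From this the forecaster concluded that the barrier should come in under that of a plain hydrocarbon version of the step, though it should remain very high. From the same reasoning the forecaster expected the new carbon-carbon bond to be close to made at the saddle point, and it expected the new carbon-oxygen contact to stay long. The forecaster judged that so heavy a reshuffling of bonds should give a central transition state.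

The RGD1 data set reports no path followed from this saddle point at a DFT level; it assigned the saddle point to this reaction with a trained classifier. The saddle point and the energies are the set's: electronic energies at B3LYP-D3/TZVP in the gas phase, each side as the set optimised it, each molecule on its own. Ours, at B3LYP-D3(BJ)/def2-SVP on the set's geometries, are the bond orders (Wiberg, IAO basis) and the IAO charges.

The geometry of the four-membered ring comes before the energies. On the carbon-carbon side, the optimised saddle point has C4-C6 at 1.61 Å at the transition state. The forecast of 1.75 Å for C4-C6 came out 0.14 Å too long, which counts as a hit. The bond order tells the same atom pair from another side: the calculation finds a bond order of 0.84 for C4-C6.

Across the ring sits the methoxy oxygen, between the carbon it is bonded to in the reactant and the carbon that holds it in the product. The computed structure shows O9-C2 at 2.28 Å at the transition state. For this oxygen-carbon contact, the forecast of 2.20 Å for O9-C2 came out 0.08 Å too short, which counts as a hit. On the two distances from O9: O9-C2 at the transition state, 2.28 Å, is longer than C4-O9, 1.72 Å. The matching bond orders are a bond order of 0.17 for O9-C2 at the transition state and a bond order of 0.55 for C4-O9. The former double bond of the diaminoethene carries a bond order of 1.04 for C2-C6.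

How far has each bond come at the saddle point? On the carbon-carbon bond and the oxygen-carbon contact, C4-C6 has made 85% of its change in bond order, and O9-C2 has made 18% of its change in bond order. For the bond that is given up, C4-O9 has made 48% of its change in bond order. Over the set, the three forming and breaking bonds have made 50% of their change in bond order on average. The spread among them is expressed by a synchronicity of 0.65 at the transition state. As to where the saddle point sits between the two sides, the blind forecast that the transition state would be central holds: this is a central transition state.

Now the energies. Comparing product with reactants gives a -19.9 kcal/mol reaction energy. For the back reaction the data set has a reverse barrier above the product that comes to 65.1 kcal/mol. In the forward direction the saddle point stands as a 45.3 kcal/mol barrier above the separate reactants. On that height, the blind forecast of 72.0 kcal/mol for the barrier came out 26.7 kcal/mol too high.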